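`FC(F)(F)OC[C:8]1([Cl:7])[N:4]=[N:3]1>>FC(F)(F)OC[C:8][Cl:7].[N:4]#[N:3]`

`CCOC[C:8]1([Cl:7])[N:4]=[N:3]1>>CCOC[C:8][Cl:7].[N:4]#[N:3]`

The pair shown is made of two reactions of a single class: each time, from left to right as drawn, a loss of dinitrogen from a diazirine to a carbene.

The trifluoromethoxy member and the ethoxy member share one reacting core: each has a single molecule on the left-hand side and two molecules on the right-hand side. Each left-hand molecule holds a three-membered ring, the diazirine. The ring atoms are C8, N3 and N4, and C8 also carries Cl7 and a methylene carbon outside the ring. Each right-hand side consists of a carbene and dinitrogen. The carbene contains C8, which there has two bonds, one to Cl7 and one to the methylene carbon. Dinitrogen consists of N3 and N4. Two bonds break, C8-N4 and C8-N3, and the ring is gone. N4-N3 is drawn as a double bond on the left-hand side and as a triple bond on the right-hand side. The one changed group stands on the methylene carbon: a trifluoromethoxy group in the trifluoromethoxy member, an ethoxy group in the ethoxy member. Its oxygen atom is bonded to the methylene carbon. On each side of each reaction, the group therefore sits further off from the atoms whose bonds change, with the methylene carbon between it and C8.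

Neither the kind of energy nor the level changes: each number is an electronic reaction energy at B3LYP-D3(BJ)/def2-SVP; the same structures, those optimised in the gas phase, are used in both media; lower means further towards the negative; at 1.0 kcal/mol or less apart, two reaction energies are too close to call; either member's reaction energy is a difference between the separate, relaxed molecules of the two sides: right-hand side less left-hand side. In the gas phase, 11.7 kcal/mol is computed as the reaction energy of the trifluoromethoxy member, 13.3 kcal/mol as that of the ethoxy member; the trifluoromethoxy member's reaction energy is the lower of the two, by 1.6 kcal/mol. In a conductor-like polarizable continuum model of acetonitrile the reaction energy of the trifluoromethoxy member is 9.7 kcal/mol and that of the ethoxy member 11.0 kcal/mol; the difference comes to 1.3 kcal/mol, and the lower value belongs to the trifluoromethoxy member. The difference, the ethoxy member's reaction energy less the trifluoromethoxy member's, is itself a reaction energy: that of a formal exchange, the ethoxy member's reaction run forwards and the trifluoromethoxy member's run backwards. Between the gas phase and the conductor-like model of acetonitrile the shifts in reaction energy are -2.0 kcal/mol for the trifluoromethoxy member, -2.3 kcal/mol for the ethoxy member; with its sign, the difference is +1.6 kcal/mol before and +1.3 kcal/mol after the change, 0.3 kcal/mol apart. The count for this class covers 75 pairs built from 57 reactions: the median sizes are 1.6 kcal/mol for the shift of a reaction energy and 0.3 kcal/mol for the change of a difference; in eight pairs out of ten the change stays at 0.5 kcal/mol or less; a lower member is named in the gas phase in 55 pairs; in the conductor-like model of acetonitrile that member stays lower in 53, gives way in none, and the call is too close in 2; the pairs counted for the class include this pair. For one more pair from the class, the difference in the gas phase serves as the estimate in the conductor-like model of acetonitrile, to within 0.5 kcal/mol eight times out of ten; in 53 of the 55 ranked pairs the lower member stays the same; a difference changes by 0.3 kcal/mol in the median, a reaction energy on its own shifts by 1.6 kcal/mol: at least twice as much; what is measured is the change of medium, not the error of the continuum model. This pair's own difference changes by 0.3 kcal/mol between the two settings, within the rule's 0.5 kcal/mol; the trifluoromethoxy member stays the lower member, in the gas phase and in the conductor-like model of acetonitrile.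

How often such an estimate holds was counted on some computed cases of the class; for further cases it may hold less often.

The gas-phase reaction energies are better taken from ωB97M-V/def2-TZVP, which on the same geometries gives +5.5 kcal/mol for the trifluoromethoxy member and +7.1 kcal/mol for the ethoxy member.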